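Two bonds concern us in the step on the board, `o1nc([O-:5])c(n1)C(=O)Nc1c(cccc1)-c1ccccc1.[CH3:9][Br:2]>>c1ccccc1-c1ccccc1NC(c1c([O:5][CH3:9])non1)=O.[Br-:2]`: O5-C9 forms and C9-Br2 breaks. The change drawn is a displacement of halide from an alkyl halide by an aryloxide. Let us look at what surrounds the reacting atoms. O5 is the only atom of the substrate with a formal charge, a negative one, and it is bonded to a ring carbon. That ring is five-membered, with two carbons, two nitrogens and one oxygen. The neighbouring ring carbon carries an amide group, and the amide nitrogen bears a phenyl ring with a second phenyl ring on its adjacent carbon. C9, on the other side, is a methyl carbon: three hydrogens and Br2 are all it carries. In the products, O5 and C9 are bonded, the ring carries a methoxy group, and Br2 stands alone as bromide with the negative charge.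

Four questions go up beside the drawing. How long are the two bonds at the saddle point? What bond orders do they have there? What has become of each partner's charge? How large is the barrier?

We take the lengths to begin with. The computed structure has O5-C9 at 1.98 Å and C9-Br2 at 2.41 Å in the transition structure. Beside these we write a C9-Br2 distance of 1.96 Å in the path's first minimum and an O5-C9 distance of 1.46 Å in the path's last minimum.

For the bond orders and the charges, we note that GFN2-xTB provided both the charges and the Wiberg bond orders. The saddle point shows O5-C9 with a bond order of 0.33 at the saddle point and C9-Br2 with a bond order of 0.57. Turning to the two partners, the substrate has given up charge at the transition state, while the bromomethane has taken up charge at the transition state.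

That leaves the height, and here the zero is the complex of the two partners, in gas-phase free energy (low modes treated after Grimme, at 298 K and 1 atm), save where noted. Behind both energies and geometries stands OrbMol v2, which is a neural network potential. For this step the calculation comes to an 18.2 kcal/mol barrier. The path started from one initial conformer. The potential was trained to match ωB97M-V with def2-TZVPD.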